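The forecaster thought of cost on seeing this reaction: `[C@@H]1(O[C@@H](n2c3c(c(n2)[C:8]#[CH:7])c(ncn3)N)[C@@H]([C@@H]1O)O)CO.c1([N:1]=[N+:2]=[N-:3])ccc(cc1)OC>>c12c(nn(c2ncnc1N)[C@H]1[C@@H]([C@@H]([C@H](O1)CO)O)O)-[c:8]1[n:1]([n:2][n:3][cH:7]1)-c1ccc(OC)cc1`.

As drawn, the step is a cycloaddition of an azide to a terminal alkyne that gives the 1,5-triazole.

The forecaster was shown the drawings, the changing bonds, the method and the questions, and no number. In the drawing, C8 carries the fused ring system and C7 carries a hydrogen. N1 carries the anisyl ring and N3 is the terminal azide nitrogen. Two bonds form: C7-N3 and C8-N1.

What should the barrier depend on? The forecaster reasoned that the azide and the alkyne would both have to bend, and that both would lose conjugation before the new ring paid anything back. The anisyl group should make the azide a slightly better donor, and the fused ring system should lower the acceptor orbital of the alkyne. The forecaster expected a cost from the anisyl group and the fused ring system on neighbouring ring atoms, because both would twist out of conjugation. It reasoned that contacts between the two partners would be partly lost at the saddle point, and that this would add to the cost. The forecaster then weighed these items and named one figure for the barrier.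

What should the two new bonds look like? The forecaster expected C7-N3 to be the shorter of the two at the transition state, because N3 would offer the more accessible lone-pair density to the unsubstituted C7. The forecaster reasoned that C8-N1 would be the longer, since the anisyl group on N1 and the ring system on C8 would keep the two atoms apart. The forecaster concluded with a length for each bond.

How high is the barrier? The energies and geometries come from OrbMol v2, a neural network potential. The potential approximates ωB97M-V/def2-TZVPD. Energies and geometries both carry a correction from a small network taught on similar steps at the potential's target DFT level. Values are gas-phase electronic energy, measured from the complex of the two partners. The calculation arrives at a barrier that comes to 24.7 kcal/mol. The blind forecast of 23.5 kcal/mol for the barrier ended up 1.2 kcal/mol too low. The barrier counts from one arrangement and conformer of the partners, and a lower one is not ruled out.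

And what of the energy of the whole step? The computation gives an energy change of -63.7 kcal/mol from one end of the path to the other.

How far have the bonds changed at the saddle point? Wiberg bond orders and charges are those of GFN2-xTB. The two forming bonds show a C7-N3 bond order of 0.32 at the saddle and a C8-N1 bond order of 0.22. The neighbouring bonds of the two partners show a C7-C8 bond order of 2.51 and an N2-N3 bond order of 2.07. For comparison, the new ring has a C7-N3 separation of 1.36 Å at the path's product end and C8-N1 at 1.36 Å at the path's product end.

How long are the forming bonds at the transition state? The computed structure shows C7-N3 at 2.09 Å at the saddle point. The forecast of 2.03 Å for C7-N3 came out 0.06 Å too short.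

The partner bond on the anisyl side comes out with C8-N1 at 2.15 Å at the transition state. The guess of 2.28 Å for C8-N1 came out 0.13 Å too long.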